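`CO[c:1]1[cH:7][cH:8]o[cH:3]1.C/[N:5]=[CH:6]/c1ccoc1`

Let us start with what sits where on the board. One molecule is a furan ring with a methoxy group on C1. C3 is the ring carbon between C1 and the ring oxygen, and C8 is the other carbon bonded to that oxygen, with C7 as its neighbour on the far side. The other molecule is an imine with a methyl group on N5 and a further furan ring on C6.

Written out, the step is `CO[c:1]1[cH:7][cH:8]o[cH:3]1.C/[N:5]=[CH:6]/c1ccoc1>>CO[C:1]1=[CH:7][C@H:8]2O[C@@H:3]1[C@H:6](c1ccoc1)[N:5]2C`.

The step drawn here, read from left to right, is a hetero-Diels-Alder reaction of a diene with a heterodienophile.

Reading the two sides against each other, C3-C6 and C8-N5 are the two new bonds. C1-C7 rises to a double bond, C3-C1 and C7-C8 drop to single bonds, and C6-N5 drops to a single bond. The ring oxygen ends up bridging C3 and C8, and the methoxy group stays on C1, now an alkene carbon. At the transition state C3, C1, C7, C8, N5 and C6 make up a ring of six reacting atoms, and this is the exo path.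

From these structures the forecaster reasoned that the methoxy group would raise the diene's filled orbitals. It reasoned that this should pair well with the polarized imine and its electron-poor carbon C6. The forecaster expected a barrier a bit lower than for an unactivated furan with a plain alkene. The forecaster expected the reaction to release energy. It reasoned that the two new sigma bonds would be offset by what the furan ring would give up and by the cost of the bridged skeleton.

Now for how high the climb is. What follows is electronic energy at ωB97M-V/def2-TZVP on geometries from B3LYP-D3(BJ)/def2-SVP in the gas phase, with each barrier counted from the separated molecules, wherever nothing else is named. The calculation gives a barrier of 27.2 kcal/mol above the separated molecules, in electronic energy at ωB97M-V/def2-TZVP//B3LYP-D3(BJ)/def2-SVP in the gas phase. On that climb, the blind forecast of 21.0 kcal/mol for the barrier in electronic energy above the separated molecules at ωB97M-V/def2-TZVP//B3LYP-D3(BJ)/def2-SVP in the gas phase came out 6.2 kcal/mol too low.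

What do other levels give for this same saddle point? Level after level on the same structures (the saddle point and the minima on both sides, from B3LYP-D3(BJ)/def2-SVP), the barrier in electronic energy above the separated molecules in the gas phase reads 25.2 kcal/mol at B3LYP-D3(BJ)/def2-SVP, 25.5 kcal/mol at M06-2X/6-311+G(d,p), 27.8 kcal/mol at ωB97X-D/6-311+G(d,p), 25.8 kcal/mol at ωB97X-D/def2-SVP and 27.2 kcal/mol at ωB97M-V/def2-TZVP. Set against the geometry's own level, going from B3LYP-D3(BJ)/def2-SVP to M06-2X/6-311+G(d,p)//B3LYP-D3(BJ)/def2-SVP, in electronic energy in the gas phase, moves the barrier, counted from the separated molecules, by 0.3 kcal/mol: the two values count as about the same. Next on the board, going from B3LYP-D3(BJ)/def2-SVP to ωB97X-D/def2-SVP//B3LYP-D3(BJ)/def2-SVP, in electronic energy in the gas phase, moves the barrier, counted from the separated molecules, by 0.6 kcal/mol: the two values count as about the same. Then, going from B3LYP-D3(BJ)/def2-SVP to ωB97X-D/6-311+G(d,p)//B3LYP-D3(BJ)/def2-SVP, in electronic energy in the gas phase, raises the barrier, counted from the separated molecules, by 2.6 kcal/mol.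

Now we turn to where the step leads. We write down a reaction energy of 7.6 kcal/mol between the minima at the two ends of the path, in electronic energy at B3LYP-D3(BJ)/def2-SVP in the gas phase. Beside it stands a reaction energy of 1.6 kcal/mol between the minima at the two ends of the path, in electronic energy at ωB97M-V/def2-TZVP//B3LYP-D3(BJ)/def2-SVP in the gas phase. The calculation also has a reaction energy of -6.1 kcal/mol between the separate, relaxed molecules of the two sides, in electronic energy at ωB97M-V/def2-TZVP//B3LYP-D3(BJ)/def2-SVP in the gas phase. The blind forecast of -10.0 kcal/mol for the reaction energy in electronic energy between the separate, relaxed molecules of the two sides at ωB97M-V/def2-TZVP//B3LYP-D3(BJ)/def2-SVP in the gas phase came out 3.9 kcal/mol too low.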